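Problem for the notebook. Acetic acid and an enamine combine as `C[C:7](=O)[OH:5].C[C:2](N)=[CH2:4]>>C[C:7](=O)[C@@:2](C)(N)[CH2:4][OH:5]`. How high is the barrier of this step, and what is the reaction energy? What follows is electronic energy at B3LYP-D3/TZVP in the gas phase wherever nothing else is named, with each barrier counted from the separate reactants, each as the data set optimised it on its own. The energies are the RGD1 data set's own, at B3LYP-D3/TZVP; the set assigned the saddle point to this reaction with a trained classifier and reports no path followed from it at a DFT level; bond orders and charges are ours, at B3LYP-D3(BJ)/def2-SVP on the data set's geometries.

Solution. I read the drawn structures before anything else. In the acid `C[C:7](=O)[OH:5]`, the carbonyl carbon C7 carries a methyl group, the carbonyl oxygen and the hydroxyl oxygen O5. In the alkene partner `C[C:2](N)=[CH2:4]`, C2 carries a methyl group and an amino group and is doubly bonded to the methylene carbon C4. In the product `C[C:7](=O)[C@@:2](C)(N)[CH2:4][OH:5]`, C7 is still an acetyl carbon, but it now sits on C2, and O5 with its hydrogen sits on C4.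

So the bookkeeping is this. C7-C2 forms. O5-C4 forms. C7-O5 breaks. C2-C4 drops to a single bond. The hydroxyl hydrogen stays on O5 in both pictures, so no proton changes place. The acid adds its acetyl and hydroxyl parts over the double bond, and the four reacting atoms C7, C2, C4 and O5 form a ring of four atoms at the saddle point.

What does that ring look like? The calculation gives C7-C2 at 1.94 Å and O5-C4 at 1.95 Å and C7-O5 at 1.64 Å at the transition state.

How much bonding do those distances carry? A note on definitions: the charges are IAO charges and the bond orders are of Wiberg's kind, in the IAO basis, at B3LYP-D3(BJ)/def2-SVP on the data set's geometries. The two new contacts come out as C7-C2 with a bond order of 0.47 at the transition state and O5-C4 with a bond order of 0.39. The old ones stand as C7-O5 with a bond order of 0.62 and C2-C4 with a bond order of 1.26.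

How far has each bond come, as a share of its own change between reactant and product? For the carbon-carbon contact, C7-C2 has made 51% of its change in bond order. For the two bonds at oxygen, O5-C4 has made 40% of its change in bond order, and C7-O5 has made 44% of its change in bond order. On that pair the calculation says that at the transition state, C7-O5 and O5-C4 are about equally far along.

Where does the saddle point sit between the two sides? On the whole, the three forming and breaking bonds have made 45% of their change in bond order on average at the transition state, and the transition state is central.

Is charge piled up in the ring? The acid's atoms show C7 with a charge of 0.45 e at the transition state and O5 with a charge of -0.54 e. The alkene carbons show C4 with a charge of -0.07 e and C2 with a charge of 0.03 e.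

Now the energies. How high is a four-membered saddle point in which a carbon-oxygen bond is being given up while two new bonds are only partly there? The calculation gives a 57.2 kcal/mol barrier in electronic energy at B3LYP-D3/TZVP in the gas phase (above the separate reactants, each as the data set optimised it on its own).

What does the trade of bonds come to between the two sides? The calculation gives a reaction energy of -3.2 kcal/mol in electronic energy at B3LYP-D3/TZVP in the gas phase (between the molecules of the two sides, each as the data set optimised it on its own).

And the way back, splitting the product into acid and enamine? For that the calculation gives a reverse barrier of 60.4 kcal/mol in electronic energy at B3LYP-D3/TZVP in the gas phase (above the product as the data set optimised it on its own).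

The answer: a barrier of 57.2 kcal/mol in electronic energy at B3LYP-D3/TZVP in the gas phase (above the separate reactants, each as the data set optimised it on its own); a reaction energy of -3.2 kcal/mol in electronic energy at B3LYP-D3/TZVP in the gas phase (between the molecules of the two sides, each as the data set optimised it on its own). A second calculation, at the more reliable ωB97M-V/def2-TZVP//B3LYP-D3(BJ)/def2-SVP and with each molecule at its lowest located minimum, gives this step a forward barrier of 64.8 kcal/mol.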